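What happens to the bonds in this step, and what should I allow for on the barrier of a next step of this kind?

Read the groups off the drawing, `[H]/[O+:9]=[C-:7]\[CH:4](C(=O)O)[CH2:2]N>>N[CH2:2]/[C:7]([OH:9])=[CH:4]/C(=O)O`: C4 bears a hydrogen, a carboxylic acid group and the aminomethyl carbon C2, and its neighbour C7 bears O9.

The steps classed with this one are steps that start from one molecule, taken from a public data set and computed anew; they share one pattern of bonds with it: a carbon-carbon bond forms, a carbon-carbon bond breaks, a carbon-carbon single bond becomes a double bond and a carbon-oxygen double bond becomes a single bond. For the class it counts which bonds change and which of them share an atom, nothing else in the molecule; no member has more than 10 non-hydrogen atoms.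

In the reactant, O9 carries a hydrogen and a positive formal charge and is double-bonded to C7, which carries a negative formal charge and no hydrogen. C7 has two neighbours, O9 and C4. C2 is a methylene carbon with an amino group on it. C2-C4 breaks and C2-C7 forms: the aminomethyl group shifts from C4 to its neighbour C7. C7-O9 drops to a single bond and C7-C4 rises to a double bond. At the saddle point C2, C4 and C7 form a three-membered ring, with O9 outside it. The product is an enol: C7 now bears a hydroxyl group, the aminomethyl group and the double bond to C4, and C4 bears a hydrogen and the carboxylic acid group, with both formal charges gone.

On geometries from B3LYP-D3(BJ)/def2-SVP throughout: electronic energies in the gas phase, with barriers from the minimum at the reactant end of the path. 25.0 kcal/mol at B3LYP/def2-SVP, 24.9 kcal/mol at B3LYP-D3(BJ)/def2-SVP: this step's barrier moves by -0.1 kcal/mol between the two. In its class, 62 steps computed alike, the same change comes to +0.1 kcal/mol in the median and to between -0.1 kcal/mol and +0.5 kcal/mol in eight of ten: this step lies at the lower edge of that span. A small median move, +0.1 kcal/mol: the allowance is what to mind; take the barrier at B3LYP/def2-SVP of a next step computed alike and add the median of its class; the barrier at B3LYP-D3(BJ)/def2-SVP should lie within 0.4 kcal/mol of that: it held in eight of ten or more of these steps. This step's own barriers, 25.0 kcal/mol at B3LYP/def2-SVP and 24.9 kcal/mol at B3LYP-D3(BJ)/def2-SVP, differ by 0.1 kcal/mol; adding the median gives 25.1 kcal/mol and leaves 0.2 kcal/mol: within the allowance; on this step the median added makes the miss larger, not smaller. This step belongs to the 62 steps counted.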